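`N#Cc1cccc([C@H:7]2[CH2:3][CH:6]=[N:1]2)c1>>N#Cc1cccc(/[CH:7]=[N:1]/[CH:6]=[CH2:3])c1`

`Fc1ccc([C@@H:7]2[CH2:3][CH:6]=[N:1]2)cc1>>Fc1ccc(/[CH:7]=[N:1]/[CH:6]=[CH2:3])cc1`

Each of the two reactions drawn here, read from left to right, is a four-electron ring opening of a 1-azetine.

Same in the 3-cyanophenyl member and the 4-fluorophenyl member: each reactant is a four-membered ring of one nitrogen and three carbons, with an aryl group on one ring carbon. Going round the ring by labels: N1 is double-bonded to C6, C6 is bonded to the methylene C3, C3 to C7, and C7 back to N1. C7 carries one hydrogen and the aryl group. One ring bond breaks, C3-C7, and no new bond forms between atoms not already joined. The rest is redrawing, the same for both: C6-N1 drops to a single bond, C3-C6 rises to a double bond, and N1-C7 rises to a double bond. What differs is the aryl group on C7, an atom that loses a bond. In the 3-cyanophenyl member the benzene ring has a cyano group at position three, counted from the ring carbon bonded to C7; in the 4-fluorophenyl member it has a fluorine atom at position four. Each product is an open chain: C7, still bearing its aryl group, double-bonded to N1, N1 singly bonded to C6, and C6 double-bonded to the terminal methylene C3.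

Two barriers that lie 1.0 kcal/mol or less apart count as too close to call; the kind of energy and the medium stay the same throughout: electronic energy, in the gas phase; a barrier means, for both members, the height above the reactant at its lowest located minimum; the energies at both levels rest on the geometries optimised at B3LYP-D3(BJ)/def2-SVP.

At B3LYP-D3(BJ)/def2-SVP the calculation gives 26.6 kcal/mol for the 3-cyanophenyl member and 25.5 kcal/mol for the 4-fluorophenyl member: the 4-fluorophenyl member has the lower barrier, by 1.1 kcal/mol.

For the 3-cyanophenyl member the barrier at B3LYP-D3(BJ)/def2-TZVP is 25.1 kcal/mol, for the 4-fluorophenyl member it is 24.0 kcal/mol; between the two lies a gap of 1.1 kcal/mol, the 4-fluorophenyl member being the lower.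

Between B3LYP-D3(BJ)/def2-SVP and B3LYP-D3(BJ)/def2-TZVP the two barriers move by -1.5 kcal/mol (the 3-cyanophenyl member) and -1.5 kcal/mol (the 4-fluorophenyl member): taken as the 4-fluorophenyl member's barrier less the 3-cyanophenyl member's, the gap is -1.1 kcal/mol before the change and after, the same to the tenth.

Taking the counted pairs of the class together, 399 pairs of 336 reactions, the median size of a barrier's move is 1.3 kcal/mol, that of a gap's move 0.3 kcal/mol; 1.0 kcal/mol or less is the move of eight gaps in ten; among the 266 pairs with a called gap at B3LYP-D3(BJ)/def2-SVP the order is the same at B3LYP-D3(BJ)/def2-TZVP for 243, the other way round for none and too close to call for 23; this pair is one of those counted.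

For a further pair of this class, the estimate of the gap at B3LYP-D3(BJ)/def2-TZVP is the gap at B3LYP-D3(BJ)/def2-SVP, to within 1.0 kcal/mol in eight cases of ten; a single barrier is another matter: its median move, 1.3 kcal/mol, is at least twice the gap's, 0.3 kcal/mol; these numbers are on the change of level alone, not on how true either level is.

The gap of this pair moves by 0.0 kcal/mol, which lies within the 1.0 kcal/mol that covers eight cases of ten; and the order stands: the lower barrier is the 4-fluorophenyl member's at B3LYP-D3(BJ)/def2-SVP and at B3LYP-D3(BJ)/def2-TZVP.

How often such an estimate holds was counted on some computed cases of the class; for further cases it may hold less often.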